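The groups around the reacting atoms can be read straight off the drawing: `COc1cccc([C:5]2=[C:7](Cl)[C:4](=O)[C:1](=[O:8])[N:9]2C)c1>>COc1cccc(/[C:5]([C:7](Cl)=[C:4]=O)=[N:9]\C)c1.[C-:1]#[O+:8]`. A methyl group sits on N9. A phenyl ring stands on C5, and that ring carries a methoxy group meta to its link with C5. Chlorine sits on C7. The starting molecule holds one ring of five atoms, four carbons and a nitrogen. Inside that ring, two carbonyl carbons stand side by side: C4, a ketone carbon bonded to C7, and C1, an amide carbon bonded to N9, with O8 as its oxygen. C5 and C7 share the ring's carbon-carbon double bond.

The ring opens and gives up C1 and O8 as a molecule of carbon monoxide. Two bonds break: N9-C1 and C1-C4. C1 leaves bonded to O8 alone, and C1-O8 rises to a triple bond. At the nitrogen end, N9-C5 rises to a double bond, which makes an imine. C7-C5 drops to a single bond, and C4-C7 rises to a double bond. C4 now bears two double bonds, one to C7 and one to its oxygen, and forms a ketene. The organic product is an open chain with the imine and the ketene joined through C7-C5.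

For this reaction's class there is a card (the numbers of one class's reactions, counted together), made from 37 reactions that we computed ourselves; as drawn, each is a loss of carbon monoxide from a pyrrole-2,3-dione to an imidoylketene; without exception they start from a 1-methylpyrrole-2,3-dione with an aryl or hetaryl group at position 5 and hydrogen, a methyl group or chlorine at position 4. Measured from the minimum at the reactant end of the path, every barrier here is an electronic energy at ωB97M-V/def2-TZVP//B3LYP-D3(BJ)/def2-SVP in the gas phase. On the card the middle eight tenths of the barriers run from 43.7 kcal/mol to 47.9 kcal/mol, around a median of 47.3 kcal/mol. The card's test on itself: each member is left out in turn and given the median of the others; the mean absolute error is 0.9 kcal/mol, and 86% of the estimates lie within two kcal/mol. The card's estimate for this reaction, made without it, comes to 47.3 kcal/mol. Computed, this reaction's barrier comes to 47.8 kcal/mol. Of the card's barriers eight in ten fill a range, and this one lies at its upper edge, within 0.1 kcal/mol of that end. Estimate and calculation lie 0.5 kcal/mol apart, the estimate too low; on the mean the card errs by 0.9 kcal/mol, so this miss is the smaller. At the saddle point, in eight of ten of the card's reactions N9-C1 measures between 2.08 Å and 2.16 Å; the card's estimate is 2.11 Å, the calculated length 2.16 Å; in eight of ten of the card's reactions C1-C4 measures between 2.27 Å and 2.31 Å; the card's estimate is 2.29 Å, the calculated length 2.32 Å.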